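`C[Si](C)(C)[CH2:2][c:7]1[n:9][o:8][c:1](=O)[o:3]1`

A trimethylsilylmethyl group sits on ring carbon C7 of the starting molecule, and a carbonyl oxygen sits on ring carbon C1: `C[Si](C)(C)[CH2:2][c:7]1[n:9][o:8][c:1](=O)[o:3]1>>C[Si](C)(C)[CH2:2][N:9]=[C:7]=[O:3].O=[C:1]=[O:8]`. The step drawn here, read from left to right, is a loss of carbon dioxide from a dioxazolone to an isocyanate (the Lossen type).

The starting molecule is a five-membered ring of C7, N9, O8, C1 and O3, with the side group joined to it through the methylene carbon C2. That carbon, the one that changes its partner from C7 to N9, carries the silicon atom directly. N9 and O8 are ring neighbours, and neither bears a substituent.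

The product side has two molecules. One is the isocyanate `C[Si](C)(C)[CH2:2][N:9]=[C:7]=[O:3]`, an open chain in which C2 carries N9, N9 is doubly bonded to C7, and C7 is doubly bonded to O3. The other is carbon dioxide, `O=[C:1]=[O:8]`, made up of C1, its carbonyl oxygen and O8.

One new single bond appears: C2-N9 forms, placing the methylene carbon on nitrogen. Three bonds break: C2-C7, which held the side group on the ring; N9-O8, the ring link between nitrogen and oxygen; and C1-O3, which joined the carbonyl carbon to the ring oxygen beside C7. C7-O3 rises to a double bond, and O8-C1 rises to a double bond.

The geometries, the harmonic frequencies and the energies all come from one level, B3LYP-D3(BJ)/def2-SVP in the gas phase; throughout this class one molecule becomes two; each reaction energy is the difference between the separate, relaxed molecules of the two sides: what the product side has, less what the reactant side has; 298.15 K, every species an ideal gas at 1 atm. This step has an electronic reaction energy of -34.4 kcal/mol; in free energy it stands at -48.2 kcal/mol: a correction of -13.8 kcal/mol. One molecule ends as two, so vibration has turned into free motion: the entropy term alone comes to -12.6 kcal/mol; the remaining -1.2 kcal/mol of the correction comes from zero-point energy and thermal enthalpy. Over 8,144 computed steps of every class in which one molecule becomes two (up to 24 non-hydrogen atoms), the correction has a median of -15.1 kcal/mol, and four in five lie between -17.1 kcal/mol and -13.3 kcal/mol; without a class to go by, the estimate is the electronic reaction energy less 15.1 kcal/mol, give or take 2.0 kcal/mol. The margin is too narrow for some kinds of splitting, though, which take off about 18 kcal/mol. Narrowed to this class (256 counted steps) the median correction is -14.1 kcal/mol and four in five fall between -14.6 kcal/mol and -13.7 kcal/mol; this step's own correction lies inside that range. On a further step of the class the estimate of the reaction energy in free energy is its electronic reaction energy less 14.1 kcal/mol, give or take 0.5 kcal/mol, as far as that range reaches from the median; neither margin says how accurate a reaction energy is at this level: each measures the spread of the correction. On this step the coarser rule gives -49.5 kcal/mol against -48.2 kcal/mol computed: 1.3 kcal/mol apart, inside the coarser rule's margin of 2.0 kcal/mol. The class's rule, worked likewise: -34.4 kcal/mol less 14.1 kcal/mol gives -48.5 kcal/mol, 0.3 kcal/mol from the computed -48.2 kcal/mol, inside the class's margin of 0.5 kcal/mol; on this step the class's rule is the closer of the two.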